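Let us put both structures on the board, `C[C-:4]=[N+:7]=[C:2]=C(O)C=O` on the left and `C[C:4]1=[N:7][C:2]/1=C(/O)C=O` on the right, and begin where the forecaster began. On seeing them, the forecaster thought of a ring closure in which one end of the chain swings across the central nitrogen onto the other end. We can read the same thing off the drawing. C4 carries the methyl group and the formal negative charge, N7 carries the formal positive charge, and C2 is the cumulated carbon that continues into the carbon bearing the hydroxyl and aldehyde groups. In the product C2-C4 forms, and so a ring of three atoms stands there, made of C4, N7 and C2, with the outer double bond at C2 still drawn in place.

How did the reasoning go from there? The forecaster reasoned that the main work of the step would be bending the angle at N7 from an open chain down to that of a small ring. It thought the hydroxyl and aldehyde groups would spread charge in the open form and should make the climb somewhat harder than in a bare parent. The forecaster argued that losing the separated charges and winning a new sigma bond should release energy, and that this release would keep the climb within easy reach. As the bending was thought to be the main coordinate, the forecaster expected the saddle point to lie midway between the open separation of the two carbons and the ring bond. From that it inferred that the transition state would be central in character.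

Now we turn to the calculation, geometry first. The reacting atoms form a ring of three atoms at the saddle point, and the vibrational analysis there has a single imaginary frequency of 393i cm-1. The optimised saddle point has C2-C4 at 1.92 Å at the transition state, which we set against C2-C4 at 1.40 Å at the product end of the path. On that separation, the blind forecast of 2.05 Å for C2-C4 at the transition state is 0.13 Å longer than the calculated value and counts as a hit.

Next we ask how far the bonding has come, and for that we need a convention: by bond order is meant the Wiberg bond order in the IAO basis, by charge the IAO charge, at B3LYP-D3(BJ)/def2-SVP. At the saddle point we find a C2-C4 bond order of 0.52 at the transition state, alongside a C4-N7 bond order of 2.17 and a C2-N7 bond order of 0.81. Expressed as progress, C2-C4 stands at 29% of its change in bond order, and along the path the bonds change in one stage. The blind forecast that the transition state would be central does not hold: the saddle point is early.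

What remains on the board is the energy, and here too a word on conventions: unless something else is named, an energy here is an electronic energy at ωB97M-V/def2-TZVP on geometries from B3LYP-D3(BJ)/def2-SVP in the gas phase, and a barrier is counted from the minimum at the reactant end of the path. For the ring closure as a whole the calculation gives a -21.2 kcal/mol reaction energy in electronic energy between the minima at the two ends of the path at ωB97M-V/def2-TZVP//B3LYP-D3(BJ)/def2-SVP in the gas phase. The climb to the saddle point comes out as a barrier of 31.8 kcal/mol in electronic energy above the minimum at the reactant end of the path at ωB97M-V/def2-TZVP//B3LYP-D3(BJ)/def2-SVP in the gas phase. Regarding the height, the blind forecast of 14.0 kcal/mol for the barrier in electronic energy above the minimum at the reactant end of the path at ωB97M-V/def2-TZVP//B3LYP-D3(BJ)/def2-SVP in the gas phase lies 17.8 kcal/mol under the calculated value.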